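In `C[S:7][O:3][C@@H:1](c1ccoc1)[C:4]#[CH:5]>>C[S@@:7]([CH:5]=[C:4]=[CH:1]c1ccoc1)=[O:3]`, C5-S7 has to form and C1-O3 has to break.

As drawn, from left to right, this step is a [2,3]-sigmatropic rearrangement of a propargylic sulfenate to an allenyl sulfoxide.

What is the molecule on the left? It is a sulfenate ester: S7 carries a methyl group and O3, and O3 is bonded to C1. C1 is a stereocentre as drawn. It bears one hydrogen, C4 and a furan ring, joined through a ring carbon that is not bonded to the ring oxygen. C4 is triply bonded to C5, the terminal alkyne carbon, which carries one hydrogen.

What stands on the right? It is a sulfoxide: S7 carries a methyl group, O3 and C5, and S7 is the stereocentre as drawn. C5, C4 and C1 make up an allene, with one hydrogen on C5, and one hydrogen and the furan ring on C1.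

What do the drawings show for the atoms that stay joined? C4-C1 rises to a double bond, O3-S7 rises to a double bond, and C5-C4 drops to a double bond.

Which atoms make up the ring at the transition state? S7, O3, C1, C4 and C5 form a ring of five atoms.

By reaction energy is meant the difference between the reactant and the product, each at its lowest located minimum; both levels are run on one set of geometries, from B3LYP-D3(BJ)/def2-SVP; electronic energies in the gas phase are used throughout.

From B3LYP-D3(BJ)/def2-SVP to B3LYP-D3(BJ)/def2-TZVP this step's reaction energy goes from 1.0 kcal/mol to -12.0 kcal/mol: a shift of -13.0 kcal/mol; the two levels give the reaction energy opposite signs.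

Over 89 counted steps of this class, the median shift is -11.8 kcal/mol and eight of ten fall between -12.8 kcal/mol and -11.3 kcal/mol; this step, one of those counted, lies under that span.

As to a further step of the class, the reaction energy at B3LYP-D3(BJ)/def2-TZVP is estimated as the one at B3LYP-D3(BJ)/def2-SVP less 11.8 kcal/mol, give or take 1.0 kcal/mol (how far the span above reaches from its median); the margin tells how well the one level can stand in for the other in this class, not how accurate either is.

Applied to this step, the rule turns 1.0 kcal/mol into -10.8 kcal/mol (less 11.8 kcal/mol), against -12.0 kcal/mol at B3LYP-D3(BJ)/def2-TZVP, a gap of 1.2 kcal/mol, outside the margin.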